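The forecaster thought the negatively charged nitrogen would be the atom to watch. The step is drawn as `CC[N-:3]/[N+:4](C)=[N:2]/C.CS[C:7]#[CH:1]>>CC[N:3]1[N:4](C)[N:2](C)[C:7](SC)=[CH:1]1`. As drawn, from left to right, this step is a 1,3-dipolar cycloaddition of an azimine to an alkyne. Partner A is `CC[N-:3]/[N+:4](C)=[N:2]/C`, which bears N2, N3 and N4, and partner B is `[CH:1]#[C:7]SC`, which bears C1 and C7.

What must change between the two sides of the arrow? Two new bonds form, N2-C7 and N3-C1. The drawn product holds a ring of five atoms, three nitrogens and two carbons. In that ring C7 and C1 are joined by a double bond, where the open alkyne has a triple bond, and N2 and N4 are joined by a single bond, where the azimine is drawn with a double bond. N3 bears the ethyl group and the formal negative charge, N4 bears a methyl group and the formal positive charge, and N2 bears a methyl group. C7 bears the methylthio group, and C1 bears a hydrogen.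

How would the two new contacts compare? The forecaster reasoned that the methylthio group would push charge toward the terminal carbon C1. It expected C7 to be the more shielded carbon. The forecaster judged N3 to be the richest in electrons and, mistakenly, the most open atom of the dipole, though N3 bears an ethyl group and the other end, N2, only a methyl group. It expected the N3-C1 contact at the transition state to be the shorter of the two, and it expected the N2-C7 contact to be the longer one.

How high would the barrier be? The forecaster thought an azimine would be a high-lying and reactive dipole. It expected the thio group to activate the alkyne, but it also expected the bending of the alkyne and the three alkyl groups on the dipole to work against the reaction. The forecaster guessed a definite free-energy barrier above the complex of the two partners.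

And the look of the transition state? The forecaster concluded from its two distances that the transition state would be central.

Now to the saddle point itself, which carries a single imaginary frequency of 310i cm-1. The optimised structure has an N2-C7 distance of 2.38 Å at the transition state. The forecast of 2.45 Å for N2-C7 is 0.07 Å longer than the calculated value and counts as a hit. For the other new bond, the same structure has an N3-C1 distance of 2.02 Å. The forecast of 2.15 Å for N3-C1 is 0.13 Å longer than the calculated value and counts as a hit. For comparison, the closed ring has an N2-C7 distance of 1.42 Å at the product end of the path and an N3-C1 distance of 1.43 Å.

How far have the bonds come at the saddle point? By bond order is meant the Wiberg bond order in the IAO basis, by charge the IAO charge, at B3LYP-D3(BJ)/def2-SVP. The two new bonds show a bond order of 0.23 for N2-C7 at the transition state and a bond order of 0.38 for N3-C1. The bonds that were there from the start stand at a bond order of 1.37 for N2-N4, a bond order of 1.28 for N3-N4 and a bond order of 2.40 for C7-C1. N2-C7 stands at 22% of its change in bond order, and N3-C1 stands at 36% of its change in bond order. On average the two forming bonds stand at 29% of their change in bond order. The blind forecast that the transition state would be central does not hold: this is an early transition state. Along the path N2-C7 lags behind N3-C1, and along the path the bonds change in one stage.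

Which way does the charge go? The frontier orbitals of the two molecules come up here. On one side stand the HOMO of partner A at -5.3 eV at B3LYP-D3(BJ)/def2-SVP and the LUMO of partner A at -0.7 eV at B3LYP-D3(BJ)/def2-SVP. On the other side stand the HOMO of partner B at -6.2 eV at B3LYP-D3(BJ)/def2-SVP and the LUMO of partner B at -0.1 eV at B3LYP-D3(BJ)/def2-SVP. The gap from the HOMO of partner A to the LUMO of partner B at B3LYP-D3(BJ)/def2-SVP, 5.2 eV, is smaller than the gap from the HOMO of partner B to the LUMO of partner A at B3LYP-D3(BJ)/def2-SVP, 5.5 eV. Partner A has given up 0.12 e of charge at the transition state, and partner B has taken up 0.12 e of charge at the transition state.

What does it cost to reach this geometry? Energies are given in free energy (low modes after Grimme, 1 M) at B3LYP-D3(BJ)/def2-TZVP//B3LYP-D3(BJ)/def2-SVP in the gas phase, unless something else is named, and a barrier is counted from the complex of the two partners. The bending of each molecule comes at a price, and here the electronic distortion energy of partner B at B3LYP-D3(BJ)/def2-SVP in the gas phase, 9.4 kcal/mol, is smaller than that of partner A, 21.6 kcal/mol. Against that price stands the contact between the two. The 21.6 kcal/mol of electronic energy to distort partner A, the 9.4 kcal/mol of electronic energy to distort partner B and the electronic interaction energy of -12.8 kcal/mol between them add up to the barrier of 18.2 kcal/mol in electronic energy above the separated molecules at B3LYP-D3(BJ)/def2-SVP in the gas phase.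

What lies at the end of the path? The closed ring comes with a reaction energy in free energy (low modes after Grimme, 1 M) between the minima at the two ends of the path at B3LYP-D3(BJ)/def2-TZVP//B3LYP-D3(BJ)/def2-SVP in the gas phase that comes to -35.2 kcal/mol.

There remains the height that the step must clear, and for it the calculation gives a barrier of 14.9 kcal/mol in free energy (low modes after Grimme, 1 M) above the complex of the two partners at B3LYP-D3(BJ)/def2-TZVP//B3LYP-D3(BJ)/def2-SVP in the gas phase. The blind forecast of 20.0 kcal/mol for the barrier in free energy (low modes after Grimme, 1 M) above the complex of the two partners at B3LYP-D3(BJ)/def2-TZVP//B3LYP-D3(BJ)/def2-SVP in the gas phase lies 5.1 kcal/mol over the calculated value.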